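Reacting atoms and their groups, as drawn: `[CH2:3]=[NH+:7][CH2-:6].CCO[C:1](C)=[CH2:4]>>CCO[C@:1]1(C)[CH2:6][NH:7][CH2:3][CH2:4]1`. As drawn, from left to right, this step is a 1,3-dipolar cycloaddition of an azomethine ylide to an alkene. The ylide has two methylene ends, C3 and C6, with N7 between them. N7 carries a hydrogen and the formal positive charge, C6 carries the formal negative charge, and C3-N7 is drawn double. The alkene has a methylene end at C4, while its other end, C1, bears a methyl group and an ethoxy group. Two bonds form: C3-C4 joins the two methylene ends, and C6-C1 joins the ylide to the substituted alkene carbon. C3-N7 drops to a single bond, and so does C4-C1. The product is a neutral five-membered ring of C1, C6, N7, C3 and C4. C1 is a stereocentre there, drawn as one configuration. At the saddle point the reacting atoms form a ring of five atoms, exo, with the methyl group on C1 as reference. A barrier is counted from the separated molecules; the barriers told here are electronic energies, all at B3LYP-D3(BJ)/def2-SVP; nothing was optimised in a solvent model: the gas-phase geometries are kept, and the energy in such a model is computed on them as they are. The barrier of this step is 6.8 kcal/mol in the gas phase, 8.2 kcal/mol in a conductor-like polarizable continuum model of toluene, a shift of +1.4 kcal/mol with the change of medium. Across the 112 steps counted in this class, the barrier shifts by a median of +1.3 kcal/mol, in eight of ten steps by +1.0 kcal/mol to +1.9 kcal/mol; this step, itself counted, lies within that span. With a further step of the class in view, its barrier in the gas phase plus 1.3 kcal/mol stands for the one in the conductor-like model of toluene; the margin on that is 0.6 kcal/mol, the farthest that the span runs from its median; the margin takes up the spread of the shift: how near a continuum model comes to a real solvent is another matter. Worked through for this step, 6.8 kcal/mol plus 1.3 kcal/mol equals 8.1 kcal/mol, while the conductor-like model of toluene gives 8.2 kcal/mol; the two lie 0.1 kcal/mol apart, inside the margin; with nothing added the gap would be 1.4 kcal/mol.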